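Here is what the forecaster had in front of it, and what you have in front of you now: `c1cc(C2OCCO2)cc([C:1]2=[CH:6][C:7](=[O:8])[C:5](=[O:2])[O:4]2)c1>>c1cc(C2OCCO2)cc([C:1]([CH:6]=[C:7]=[O:8])=[O:4])c1.[C-:5]#[O+:2]`. To the forecaster, C5 was the heart of the matter, a carbonyl carbon flanked by the ring oxygen O4 and the ketone carbon C7.

Read the drawing with that in mind. The ring has five members, four carbons and one oxygen. C1 bears the aryl group and is double-bonded to C6, C6 bears a hydrogen and is bonded to C7, C7 carries O8, C5 carries O2, and O4 links C5 back to C1. The step drawn here, read from left to right, is a loss of carbon monoxide from a furan-2,3-dione to an alpha-oxoketene. What has to change? Two bonds break, O4-C5 and C5-C7, and C5 leaves with O2. In the drawn product, O4-C1 rises to a double bond, C6-C1 drops to a single bond, C7-C6 rises to a double bond and C5-O2 rises to a triple bond.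

So what should the transition state look like? The forecaster reasoned that the two adjacent carbonyl groups would destabilise each other. It reasoned that cleaving C5-C7 between them should be the easier motion. The forecaster expected C5-C7 to lead and to be long already at the transition state. The forecaster expected O4-C5 to lag, since that bond would keep some ester-like character. And the cost? The forecaster argued that two bonds would be breaking with only partial compensation from conjugation developing in the alpha-oxoketene. It concluded that the barrier would still be thermally accessible. The forecaster judged that the transition state would be central, with one bond ahead of the other.

Now you open the calculation. For everything that comes next, the level is ωB97M-V/def2-TZVP//B3LYP-D3(BJ)/def2-SVP in the gas phase and the energies are given in electronic energy, unless something else is named; a barrier is counted from the minimum at the reactant end of the path. How high is the climb? The calculation gives a barrier of 28.3 kcal/mol in electronic energy above the minimum at the reactant end of the path at ωB97M-V/def2-TZVP//B3LYP-D3(BJ)/def2-SVP in the gas phase. The blind forecast of 33.0 kcal/mol for the barrier in electronic energy above the minimum at the reactant end of the path at ωB97M-V/def2-TZVP//B3LYP-D3(BJ)/def2-SVP in the gas phase lies 4.7 kcal/mol over the calculated value. And the other end of the path? There you meet a reaction energy of 12.5 kcal/mol in electronic energy between the minima at the two ends of the path at ωB97M-V/def2-TZVP//B3LYP-D3(BJ)/def2-SVP in the gas phase.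

Now go to the saddle point itself. The transition state has a single imaginary frequency of 263i cm-1. Take the carbon-oxygen bond. The path opens with O4-C5 measuring 1.39 Å at the reactant end of the path, and the saddle point brings O4-C5 measuring 2.07 Å at the transition state. The forecast of 1.70 Å for O4-C5 is 0.37 Å shorter than the calculated value. Now the carbon-carbon bond. Its story starts from C5-C7 measuring 1.56 Å at the reactant end of the path and arrives at C5-C7 measuring 2.08 Å at the transition state. The forecast of 2.05 Å for C5-C7 is 0.03 Å shorter than the calculated value and counts as a hit. How do the two bonds share the motion across the saddle? Of the stretching of the two breaking bonds in the imaginary mode, O4-C5 makes up 35%.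

How far has each bond come? The bond orders are of Wiberg's kind, in the IAO basis and the charges are IAO charges, at B3LYP-D3(BJ)/def2-SVP. The breaking pair shows O4-C5 with a bond order of 0.25 at the transition state and C5-C7 with a bond order of 0.36. Around the rest of the old ring you find O4-C1 with a bond order of 1.55, C7-C6 with a bond order of 1.45 and C6-C1 with a bond order of 1.20. The two carbonyl groups show C5-O2 with a bond order of 2.39 and O8-C7 with a bond order of 1.95.

What about the charges? On the ring oxygen, the path opens with O4 with a charge of -0.32 e at the reactant end of the path, and the saddle point brings O4 with a charge of -0.42 e at the transition state. On the departing carbon, you start from C5 with a charge of 0.47 e at the reactant end of the path and arrive at C5 with a charge of 0.27 e at the transition state.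

Now put the bond orders on a scale from reactant to product. O4-C5 stands at 75% of its change in bond order, and C5-C7 stands at 59% of its change in bond order. O4-C5 is further along than C5-C7 at the transition state. The blind forecast that C5-C7 would lead and O4-C5 would lag does not hold. On average the two breaking bonds stand at 67% of their change in bond order at the transition state. The blind forecast that the transition state would be central does not hold: this is a late transition state.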